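Read from the structures as drawn, the alkene `C/[CH:4]=[CH:6]\O` carries a methyl group on C4 and a hydroxyl group on C6, the two substituents on the same side of the double bond. Its partner `C[CH:7]=[N+:1]=[CH-:9]` is a chain of three reacting atoms: C7, which bears a methyl group, the central N1 with a formal positive charge, and the terminal C9 with a formal negative charge and one hydrogen. The product `C[CH:7]1[N:1]=[CH:9][CH:4](C)[CH:6]1O` is a ring in which C9 is joined to C4 and C7 to C6. Two bonds are therefore made: C4-C9 forms and C6-C7 forms. In the drawn structures C6-C4 drops to a single bond and C7-N1 drops to a single bond, while N1 and C9 remain doubly bonded in the product. At the saddle point the reacting atoms C4, C6, C7, N1 and C9 form a ring of five atoms.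

The saddle point and the minima on both sides of it were optimised at B3LYP-D3(BJ)/def2-SVP in the gas phase; every other level enters as a single point on those geometries. How high is the barrier at the geometry's own level? What do the other three levels give for it, and by how much does each of them move the number?

As to the convention, barriers are counted from the separated molecules; unless something else is named they are given in electronic energy, in the gas phase, at B3LYP-D3(BJ)/def2-SVP. For the cycloaddition the calculation gives a barrier of 8.1 kcal/mol in electronic energy above the separated molecules at B3LYP-D3(BJ)/def2-SVP in the gas phase. With the same functional and basis set but with the D3(BJ) term left off, the calculation gives a barrier of 15.1 kcal/mol in electronic energy above the separated molecules at B3LYP/def2-SVP//B3LYP-D3(BJ)/def2-SVP in the gas phase. The next level in the series yields a barrier of 12.1 kcal/mol in electronic energy above the separated molecules at M06-2X/def2-TZVP//B3LYP-D3(BJ)/def2-SVP in the gas phase. For the fourth level the calculation gives a barrier of 12.1 kcal/mol in electronic energy above the separated molecules at ωB97M-V/def2-TZVP//B3LYP-D3(BJ)/def2-SVP in the gas phase.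

The shifts against the geometry's own level come in the same order. Set against B3LYP-D3(BJ)/def2-SVP, B3LYP/def2-SVP//B3LYP-D3(BJ)/def2-SVP raises the barrier, counted from the separated molecules, by 7.0 kcal/mol, both in electronic energy in the gas phase. Set against B3LYP-D3(BJ)/def2-SVP, M06-2X/def2-TZVP//B3LYP-D3(BJ)/def2-SVP raises the barrier, counted from the separated molecules, by 4.0 kcal/mol, both in electronic energy in the gas phase. Set against B3LYP-D3(BJ)/def2-SVP, ωB97M-V/def2-TZVP//B3LYP-D3(BJ)/def2-SVP raises the barrier, counted from the separated molecules, by 4.0 kcal/mol, both in electronic energy in the gas phase.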